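In `O=[c:1]1[o:9][c:8](-c2ccc(-c3cc(F)cc(F)c3)s2)[n:6][s:7]1>>O=[C:1]=[O:9].Fc1cc(F)cc(-c2ccc([C:8]#[N+:6][S-:7])s2)c1` two bonds break, C8-O9 and S7-C1, and no bond forms between atoms that start out unbonded. The other changes lie in bonds that already exist. C1-O9 rises to a double bond. C8-N6 is drawn as a triple bond on the product side. The reactant `O=[c:1]1[o:9][c:8](-c2ccc(-c3cc(F)cc(F)c3)s2)[n:6][s:7]1` holds three rings as drawn. The one that opens is a five-membered heterocycle of C1, O9, C8, N6 and S7. C1 is a carbonyl carbon: it carries an oxygen outside the ring and has O9 and S7 as its ring neighbours. C8 stands between O9 and N6 and carries a thiophene ring, and N6 is bonded to S7. The sulfur of the thiophene is a different atom from S7. At its other carbon next to that sulfur, the thiophene carries a phenyl ring with two fluorine atoms. Neither of these two outer rings holds a bond that changes. Breaking C8-O9 and S7-C1 divides the heterocycle into two fragments. One fragment is C1 with O9 and the carbonyl oxygen: this is carbon dioxide, `O=[C:1]=[O:9]`, with both oxygens doubly bonded to C1. The other fragment keeps the chain of C8, N6 and S7 and the whole aryl substituent: it is the nitrile sulfide `Fc1cc(F)cc(-c2ccc([C:8]#[N+:6][S-:7])s2)c1`. As drawn, this product has a positive formal charge on N6 and a negative one on S7, whereas the reactant as drawn bears no formal charges. The nitrogen-sulfur bond stays in place, and so does the bond from C8 to the thiophene ring. How high is the barrier to this fragmentation? Each number in a solvent rests on single points at the gas-phase geometries, in electronic energy at B3LYP-D3(BJ)/def2-SVP, and is set against the gas phase; the barrier is counted from the minimum at the reactant end of the path; up to 0.5 kcal/mol counts as about the same. The calculation gives the fragmentation a barrier of 34.2 kcal/mol in the gas phase. For acetonitrile, the conductor-like model lowers the barrier by 1.0 kcal/mol; SMD lowers it by 1.0 kcal/mol. For toluene, the conductor-like model lowers the barrier by 0.5 kcal/mol; SMD lowers it by 0.7 kcal/mol: the first counts as about the same as in the gas phase. Acetonitrile and toluene leave the barrier about where the other does, 0.5 kcal/mol apart, both in the conductor-like model. The charges are IAO charges. The labelled atoms are C1, O9, C8, N6 and S7, the atoms of the heterocycle as drawn; at them C8-O9 and S7-C1 break, C1-O9 rises to a double bond, and C8-N6 is drawn as a triple bond in the product. At the transition state the labelled atoms bear 0.20 e less charge, signs aside, than at the reactant end of the path. Of every 100 steps computed alike whose labelled atoms bear over 0.10 e less charge, signs aside, at the transition state, acetonitrile in the conductor-like model lowers the barrier in 31, leaves it about the same in 35 and raises it in 34: this step is one of the 31 with the lower barrier; in SMD acetonitrile lowers this step's barrier. This step's gas-phase barrier is better taken from ωB97M-V/def2-TZVP, which on the same geometries gives 42.6 kcal/mol.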